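Which bonds have to be made and broken in `CN(C)C(=O)C1CC[C:6](=[O+:7][O-:3])[CH2:8]C1>>CN(C)C(=O)[C@H]1CC[C:6]([O:7][OH:3])=[CH:8]C1`? You need H8-O3 to form and H8-C8 to break, one of each. The step drawn here, read from left to right, is a 1,4-shift of a hydrogen from the syn alkyl group of a carbonyl oxide to its end oxygen. Now take the reactant, `CN(C)C(=O)C1CC[C:6](=[O+:7][O-:3])[CH2:8]C1`, and go through it with me. What do you see? A six-membered carbon ring, in which C6 carries the carbonyl oxide: C6 is double-bonded to O7, and O7 is singly bonded to O3. Where are the formal charges? O7 bears the plus and O3 the minus, and the molecule as a whole is neutral. Which atom supplies the hydrogen? C8, a ring methylene joined directly to C6, and H8 is one of its two hydrogens. The other ring neighbour of C6 is also a methylene, and the ring carbon across from C6 carries the dimethylamide group. Now the product, `CN(C)C(=O)[C@@H]1C[CH:8]=[C:6]([O:7][OH:3])CC1`. What is new in it? C8-C6 rises to a double bond, C6-O7 drops to a single bond, and the formal charges are gone. O3 now bears the former H8 at the end of a hydroperoxide group on C6, and C8 is an alkene carbon with one hydrogen. The geometries come from B3LYP-D3(BJ)/def2-SVP; the barriers, electronic energies in the gas phase, count from the reactant at its lowest located minimum. At B3LYP-D3(BJ)/def2-SVP this step's barrier is 14.6 kcal/mol, at B3LYP-D3(BJ)/def2-TZVP 16.3 kcal/mol: a move by +1.7 kcal/mol. In its class 63 steps are computed alike, median move +1.4 kcal/mol; between +0.6 kcal/mol and +1.8 kcal/mol fall eight of ten moves: this step lies inside that span. Take the barrier at B3LYP-D3(BJ)/def2-SVP of a next step computed alike and add the median of its class; the barrier at B3LYP-D3(BJ)/def2-TZVP should lie within 0.8 kcal/mol of that: in the class itself that held for eight of ten or more of the steps. The bare distance between this step's two barriers is 1.7 kcal/mol; adding the median gives 16.0 kcal/mol and leaves 0.3 kcal/mol: within the allowance. None of the 63 steps counted is this step.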